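Let us begin with what the forecaster could see and what it could not. It could see the drawn structures and the bonds that change; it could see none of the calculation's numbers. We write the step on the board: `[Cl:5][C:3][Cl:7].CC(C)(c1ccccc1)[C:9]#[CH:6]>>CC(C)(c1ccccc1)[C:9]1=[CH:6][C@:3]1([Cl:5])[Cl:7]`. As drawn, from left to right, this step is an addition of a singlet carbene to an alkyne (a cyclopropene forms). Partner A is `[Cl:5][C:3][Cl:7]`, which bears C3, Cl5 and Cl7, and partner B is `[CH:6]#[C:9]C(C)(C)c1ccccc1`, which bears C6 and C9. Reading the drawing, C3 is bonded to both chlorines. C6 bears only hydrogen, and C9 bears a carbon with two methyl groups and a phenyl ring. Two bonds form, C3-C6 and C3-C9. The product holds a three-membered ring with a double bond in it and two chlorines on one corner.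

What do we want to know from these structures? How high is the climb, how long are the two forming bonds at the saddle point, and how far along the path does that saddle point lie? Let us follow the forecaster's thinking on each.

The forecaster pictured the carbene as strongly electrophilic. It reasoned that the two chlorines would calm the carbene by donating lone pairs into its empty orbital, and that this would raise the barrier. The forecaster judged the alkyne a reluctant partner, with a short triple bond and tightly held electrons. It argued that bringing two molecules together should add an entropic cost. The forecaster concluded with one figure for the free energy barrier.

On the geometry, the forecaster expected the carbene to approach asymmetrically. It reasoned that the electrophilic contact would develop more strongly at the terminal carbon C6. So C3-C6 should be the shorter forming distance at the transition state, and C3-C9 should be the longer one. The forecaster argued that the substituent on C9 should stabilise positive charge there, and that this would let the bond to C9 lag. The forecaster expected a strongly exothermic reaction and therefore an early transition state, with both forming bonds still long.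

Now we turn to the calculation, and we take the energies up front. Energies are given in free energy (low modes after Grimme, 1 atm) at ωB97M-V/def2-TZVP//B3LYP-D3(BJ)/def2-SVP in the gas phase, unless something else is named, and a barrier is counted from the separated molecules. Keeping the structures of the saddle point and of the minima on both sides as B3LYP-D3(BJ)/def2-SVP gave them, the barrier in free energy (low modes after Grimme, 1 atm) above the separated molecules in the gas phase is 9.9 kcal/mol at B3LYP-D3(BJ)/def2-SVP, 7.6 kcal/mol at B3LYP-D3(BJ)/6-31G(d), 12.5 kcal/mol at B3LYP-D3(BJ)/def2-TZVP, 10.4 kcal/mol at M06-2X/6-31G(d) and 15.1 kcal/mol at ωB97M-V/def2-TZVP. The blind forecast of 12.0 kcal/mol for the barrier in free energy (low modes after Grimme, 1 atm) above the separated molecules at ωB97M-V/def2-TZVP//B3LYP-D3(BJ)/def2-SVP in the gas phase came out 3.1 kcal/mol too low.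

Next we look at how the two partners meet, starting with their frontier orbitals. Here the gap from the HOMO of partner A to the LUMO of partner B at B3LYP-D3(BJ)/def2-SVP, 6.8 eV, is larger than the gap from the HOMO of partner B to the LUMO of partner A at B3LYP-D3(BJ)/def2-SVP, 3.3 eV. At the saddle point we ask what each partner pays in distortion. The electronic distortion energy of partner A at B3LYP-D3(BJ)/def2-SVP in the gas phase, 0.4 kcal/mol, is smaller than that of partner B, 2.8 kcal/mol. Between those distorted structures the calculation has an electronic interaction energy of -6.5 kcal/mol between the two distorted partners at the transition state at B3LYP-D3(BJ)/def2-SVP in the gas phase.

Let us walk along the path itself. The path has a single stage. We take the forming bonds one at a time. The optimised structure has C3-C6 measuring 2.61 Å at the transition state. The forecast of 2.20 Å for C3-C6 came out 0.41 Å too short. Beside it on the board stands C3-C9 measuring 2.17 Å. The forecast of 2.60 Å for C3-C9 came out 0.43 Å too long.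

How far have these bonds come at that point? By bond order is meant the Wiberg bond order in the IAO basis, by charge the IAO charge, at B3LYP-D3(BJ)/def2-SVP. The bond order of C3-C6 at the transition state, 0.25, and that of C3-C9, 0.27, are about the same. Among the bonds already present we find a C6-C9 bond order of 2.59 at the transition state, next to a Cl5-C3 bond order of 1.19 and a C3-Cl7 bond order of 1.21. For the forming pair, the two forming bonds have made 25% of their change in bond order on average. The blind forecast that the transition state would be early holds: the saddle point is early.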